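`c1(c(Cl)cc(cc1)-c1oc2[n:5]cc(cc2n1)CC(=O)O)OC(C)C.Fc1ccc([CH2:6][Br:9])cc1`

One bond has to be made, N5-C6, and one has to be broken, C6-Br9, in the reaction `c1(c(Cl)cc(cc1)-c1oc2[n:5]cc(cc2n1)CC(=O)O)OC(C)C.Fc1ccc([CH2:6][Br:9])cc1>>C(Cc1c[n+:5]([CH2:6]c2ccc(F)cc2)c2c(c1)nc(-c1ccc(c(c1)Cl)OC(C)C)o2)(O)=O.[Br-:9]`. The drawing shows a displacement of halide from an alkyl halide by the ring nitrogen of a pyridine-type heteroarene. On the left N5 is a neutral ring nitrogen, and C6 is the methylene carbon of the fluorobenzyl bromide, bonded to Br9. On the right N5 carries a formal positive charge and the fluorobenzyl group, and Br9 stands apart as bromide. What is open? How high is the barrier of this step, which kind of energy is being quoted, and from what is it counted? A careful reader wants those terms fixed before accepting any figure, and they are these: gas-phase electronic energy is meant, counted from the separate molecules, unless said otherwise. Structures and energies were taken from OrbMol v2, a neural network potential. What height does the saddle point have on those terms? The calculation gives a 27.5 kcal/mol barrier, in electronic energy, above the separate molecules. One treatment needs saying before the next figure. The treatment of low modes after Grimme gives each vibration an entropy between that of a harmonic oscillator and that of a free rotor, the closer to the rotor the softer the vibration, while zero-point energy and enthalpy stay harmonic. What height does the saddle point have with that treatment in place? It stands at a 42.6 kcal/mol barrier, in free energy (298 K and 1 atm, low modes treated after Grimme), above the separated molecules. The barrier measured from the separate molecules climbs by 15.1 kcal/mol as free energy is used instead of electronic energy. The count itself remains to be examined. Two partners offer two references: the separate molecules, or the pair that they form. How far apart do those two lie? The electronic barrier is 11.8 kcal/mol higher from the complex of both partners than from the separated molecules. The saddle point then carries a 39.3 kcal/mol barrier, in electronic energy, above the partners' complex. And its counterpart in the other kind of energy? The calculation places it at a 40.2 kcal/mol barrier, in free energy, above the partners' complex. A single starting conformer underlies the barrier. The potential aims to copy ωB97M-V with def2-TZVPD.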